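`CC(C)O[C:3](=[O:1])[CH:10]=[C:4]=[O:2].C=C[CH:6]=[O:5]`

In the ketene molecule the ester carbon C3, with its isopropoxy group, sits directly on C10, the hydrogen-bearing end of a ketene group; in the aldehyde a vinyl group sits on the carbonyl carbon C6: `CC(C)O[C:3](=[O:1])[CH:10]=[C:4]=[O:2].C=C[CH:6]=[O:5]>>C=C[C@@H:6]1[O:1][C:3](OC(C)C)=[CH:10][C:4](=[O:2])[O:5]1`. The step drawn here, read from left to right, is a [4+2] cycloaddition of an alpha-oxoketene with a carbonyl compound to a 1,3-dioxin-4-one.

The oxoketene `CC(C)O[C:3](=[O:1])[CH:10]=[C:4]=[O:2]` is an isopropyl ester. Its carbon C3 bears the carbonyl oxygen O1, the isopropoxy oxygen and C10. C10 carries one hydrogen and a double bond to C4, and C4 holds two cumulated double bonds, one to C10 and one to O2. The four atoms O1, C3, C10 and C4 make up a chain of two double bonds joined by a single bond. The aldehyde `C=C[CH:6]=[O:5]` brings the carbon-oxygen double bond between C6 and O5, and C6 also carries one hydrogen. Its vinyl double bond is drawn unchanged on both sides of the reaction.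

Two bonds form, each from an oxygen of one molecule to a carbon of the other: O1-C6 forms at the aldehyde carbon, and C4-O5 forms at the ketene carbon. Within the chain, O1-C3 drops to a single bond, C3-C10 rises to a double bond, and C10-C4 drops to a single bond. In the aldehyde unit, C6-O5 drops to a single bond.

The product `C=C[C@H:6]1[O:5][C:4](=[O:2])[CH:10]=[C:3](OC(C)C)[O:1]1` contains a new six-membered ring made of C6, O1, C3, C10, C4 and O5. C6 now bears two ring oxygens, the vinyl group and a hydrogen, and it is a stereocentre as drawn. C3 bears the isopropoxy group and a ring oxygen, C10 bears its hydrogen, and C4 bears a ring oxygen and the carbonyl oxygen O2.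

Counted from the separated molecules; in this class two molecules meet at the saddle point; all at B3LYP-D3(BJ)/def2-SVP, geometries and harmonic frequencies too, as ideal gases at 298.15 K and 1 atm each. From electronic to Gibbs free energy a barrier adds three changes: zero-point energy, thermal enthalpy, and entropy times minus the temperature. This reaction's barrier: 2.5 kcal/mol in electronic energy, 17.4 kcal/mol in free energy; the correction is +14.9 kcal/mol. By itself the entropy term is +13.8 kcal/mol: two molecules that moved freely are one unit at the saddle point, and that motion is now vibration. Four in five of 66 counted reactions of the class show a correction from +14.0 kcal/mol to +16.2 kcal/mol, median +15.2 kcal/mol; here it lies inside that range. Among these reactions a correction of +15.2 kcal/mol brought the electronic barrier to the one in free energy, within a margin of 1.2 kcal/mol, in at least four cases in five. 2.5 kcal/mol plus 15.2 kcal/mol makes 17.7 kcal/mol; computed: 17.4 kcal/mol; the gap, 0.3 kcal/mol, lies inside the margin.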